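Three bonds have to be made and two broken in `C/[CH:7]=[CH:1]/C#N.O=[N+]([O-])c1ccc([C:3](=[O:6])[O:5][OH:9])cc1>>C[C@H:7]1[C@H:1](C#N)[O:9]1.O=[N+]([O-])c1ccc([C:3]([OH:6])=[O:5])cc1`: C7-O9, C1-O9 and H9-O6 form, while O9-H9 and O9-O5 break. The step drawn here, read from left to right, is an epoxidation of an alkene by a peracid (the Prilezhaev reaction). In the peracid, O9 is the outer oxygen of the peroxy group and carries H9. In the product it is bonded to both C7 and C1. C7 bears the methyl group and C1 bears the cyano group. One product, `C[C@@H:7]1[O:9][C@H:1]1C#N`, holds a three-membered ring of two carbons and one oxygen. C7-C1 drops to a single bond. On the other side of the reaction, H9 ends up on O6, the former carbonyl oxygen. C3-O6 drops to a single bond and O5-C3 rises to a double bond. The aryl ring and its nitro group keep their bonds as drawn.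

How high is the barrier of this step? From which starting point is it counted, and how far does the figure move when the same structures go to another level? For the energies that come next, unless something else is named, barriers are counted from the separated molecules and given in electronic energy, in the gas phase, at ωB97M-V/def2-TZVP//B3LYP-D3(BJ)/def2-SVP. In the calculation, the saddle point of the step carries a barrier of 26.9 kcal/mol at ωB97M-V/def2-TZVP//B3LYP-D3(BJ)/def2-SVP in the gas phase, in electronic energy, above the separated molecules.

The separated molecules are one possible zero. The two molecules also form a complex, and this complex is the minimum at the reactant end of the path. With this second starting point, the computed saddle point carries a barrier of 30.2 kcal/mol at ωB97M-V/def2-TZVP//B3LYP-D3(BJ)/def2-SVP in the gas phase, in electronic energy, above the complex of the two partners. How far apart do the two zeros lie at the level of the geometries? Counted from the complex of the two partners the barrier in electronic energy at B3LYP-D3(BJ)/def2-SVP in the gas phase is 5.3 kcal/mol higher than counted from the separated molecules. Keep basis-set superposition in mind: with a double-zeta basis, partners that sit close use each other's basis functions, so the complex and the saddle point both come out a few kcal/mol too low relative to the separated molecules.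

The level of theory is the next thing to vary, with the structures held fixed. One set of structures, the saddle point and the minima on both sides as optimised at B3LYP-D3(BJ)/def2-SVP, gives a barrier in electronic energy above the separated molecules in the gas phase of 14.6 kcal/mol at B3LYP-D3(BJ)/def2-SVP, 30.9 kcal/mol at M06-2X/def2-TZVP, 19.8 kcal/mol at PBE0-D3(BJ)/def2-TZVP, 25.1 kcal/mol at ωB97X-D/def2-SVP and 26.9 kcal/mol at ωB97M-V/def2-TZVP. Each of these levels can be set beside the level of the geometries. In one comparison, from B3LYP-D3(BJ)/def2-SVP to M06-2X/def2-TZVP//B3LYP-D3(BJ)/def2-SVP the barrier, counted from the separated molecules, rises by 16.3 kcal/mol; both barriers are in electronic energy in the gas phase. In a second comparison, from B3LYP-D3(BJ)/def2-SVP to PBE0-D3(BJ)/def2-TZVP//B3LYP-D3(BJ)/def2-SVP the barrier, counted from the separated molecules, rises by 5.2 kcal/mol; both barriers are in electronic energy in the gas phase. In a third, from B3LYP-D3(BJ)/def2-SVP to ωB97X-D/def2-SVP//B3LYP-D3(BJ)/def2-SVP the barrier, counted from the separated molecules, rises by 10.5 kcal/mol; both barriers are in electronic energy in the gas phase.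

Where does the step lead? The step has a reaction energy of -53.4 kcal/mol at ωB97M-V/def2-TZVP//B3LYP-D3(BJ)/def2-SVP in the gas phase, in electronic energy, between the minima at the two ends of the path. The calculation also gives a reaction energy of -53.5 kcal/mol at B3LYP-D3(BJ)/def2-SVP in the gas phase, in electronic energy, between the minima at the two ends of the path.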